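I begin with the drawing: `c12n3c([c:4]c4cc(c5nccc(c5c34)c1cccc2)O)N(C(=O)C=C(C)C)C[CH:3]=[CH2:5]>>n12c3c(cc(c4nccc(c5ccccc15)c43)O)[c:4]1[CH2:5][CH:3]CN(c21)C(=O)C=C(C)C`

C4 carries the unpaired electron. It sits in a five-membered ring of the fused core. One ring neighbour of C4 bears the amide nitrogen. That nitrogen carries two groups. One is an acyl group whose carbon-carbon double bond ends in two methyl groups. The other is the allyl group, with a double bond between C3 and C5. C5 is the methylene end.

What must change? One bond forms, C5-C4. C5-C3 drops to a single bond. In the product, C3 holds the unpaired electron.

The drawing shows an attack of an aryl radical on an allyl group that makes a six-membered ring.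

Now I take up the forecaster's reasoning. The forecaster reasoned that an aryl-type radical would be very reactive. It reasoned that trading a weak pi bond for a strong sigma bond would release much energy. The transition state should then be early, with a long forming bond. Bending the tether to bring C5 within reach should raise the barrier. Freezing the allyl rotors should cost further energy. Attack at the unsubstituted end should be easy.

I go to the forming bond. The calculation puts C5-C4 at 2.34 Å in the transition state, with C5-C4 measuring 1.50 Å at the end of the path.

The blind forecast of 2.30 Å for C5-C4 at the saddle point was 0.04 Å too short.

The alkene bond needs three pictures. I write down C5-C3 at 1.32 Å at the path's reactant end, C5-C3 at 1.35 Å in the transition structure and C5-C3 at 1.49 Å in the path's last minimum.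

How high does the barrier lie? I need the energy scale for that.

The neural network potential OrbMol v2 provided both energies and geometries.

The zero is the path's first minimum, in gas-phase electronic energy.

The climb comes out as a 4.6 kcal/mol barrier. The path began from one initial conformer.

The blind guess of 8.0 kcal/mol for the barrier came out 3.4 kcal/mol too high.

One question remains: where does the step land? I commit to a -42.2 kcal/mol reaction energy, between the path's two minima. The potential was fitted to ωB97M-V/def2-TZVPD.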